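The bonds that have to be made and broken are read from the reaction as drawn, `O=[c:6]1[o:1][n:7][c:8](-[c:9]2ccoc2)[o:3]1>>O=[C:6]=[O:1].c1c[c:9]([N:7]=[C:8]=[O:3])co1`. The step drawn here, read from left to right, is a loss of carbon dioxide from a dioxazolone to an isocyanate (the Lossen type). One bond forms, C9-N7, and three break: C9-C8, N7-O1 and C6-O3. The reactant `O=[c:6]1[o:1][n:7][c:8](-[c:9]2ccoc2)[o:3]1` is a neutral five-membered ring whose atoms run C6, O1, N7, C8, O3 and back to C6. C6 lies between the ring oxygens O1 and O3 and carries a further oxygen outside the ring by a double bond; this oxygen bears no label and keeps that double bond in the product. N7 is bonded to O1 and to C8 and carries no hydrogen. C8 lies between N7 and O3 and carries the one substituent, a furan ring attached through C9. That furan has five ring atoms, four carbons and one oxygen, and C9 is one of its two ring carbons with no direct bond to the furan oxygen. N7-O1 and C6-O3 are bonds of the dioxazolone ring. Both break, and the ring atoms divide into two sets: C6 and O1 in one, N7, C8 and O3 in the other. C9-C8 is the bond that holds the furan on the dioxazolone ring. It breaks, and C9-N7 forms, which places the furan on nitrogen. O1-C6 rises to a double bond, and C6 now bears two double bonds to oxygen in carbon dioxide, `O=C=O`. C8-O3 rises to a double bond, and in the isocyanate `[O:3]=[C:8]=[N:7][c:9]1ccoc1` N7 bears C9 and C8, while C8 bears N7 and O3 alone. Both barriers count from the reactant at its lowest located minimum, at B3LYP-D3(BJ)/def2-SVP in the gas phase, with geometries and harmonic frequencies of that level; in this class one molecule passes through the saddle point. Added here is the change in zero-point energy, the energy that a molecule's vibrations keep even at absolute zero. This reaction's barrier: 41.4 kcal/mol in electronic energy, 38.4 kcal/mol with zero-point energy; the correction is -3.0 kcal/mol. 233 reactions of the class are counted: their median correction is -3.2 kcal/mol, and four of five run from -3.3 kcal/mol to -3.0 kcal/mol. For a further reaction of the class: its electronic barrier less 3.2 kcal/mol, margin 0.2 kcal/mol: enough in at least four of five counted reactions. 41.4 kcal/mol less 3.2 kcal/mol leaves 38.2 kcal/mol; computed: 38.4 kcal/mol; the gap, 0.2 kcal/mol, lies inside the margin.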